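In `CO[C+]([CH:1]=[CH2:6])/[CH:4]=[CH:2]/c1ccccc1>>COC1=[CH:4][C@H:2](c2ccccc2)[CH2:6][CH+:1]1`, a methoxy group sits on the carbon that carries the formal positive charge, and a phenyl group sits on C2. The step drawn here, read from left to right, is a 4 pi electrocyclic ring closure of a pentadienyl cation. The reactant is an open chain of five carbons, running C6, C1, the methoxy-bearing carbon, C4 and C2. The central carbon of this chain carries no hydrogen and has three groups attached: the methoxy group, a vinyl arm and a styryl arm. In the vinyl arm, C1 bears one hydrogen and is doubly bonded to C6, a methylene end with no substituent. In the styryl arm, C4 bears one hydrogen and is doubly bonded to C2, which bears one hydrogen and the phenyl group. This double bond is drawn trans: the phenyl group and the cationic carbon stand on opposite sides of it. The two ends of the chain are therefore an unsubstituted carbon, C6, and a phenyl-bearing carbon, C2. The new bond C6-C2 forms between these two ends, so a five-membered carbocycle closes. C6-C1 drops to a single bond, and C4-C2 drops to a single bond. The one double bond of the new ring is drawn between the methoxy-bearing carbon and C4, and the formal positive charge stands on C1, which keeps its hydrogen. C6 is now a ring methylene, and C2 is a stereocentre bearing one hydrogen and the phenyl group. Barriers from the reactant at its lowest located minimum, in electronic energy, in the gas phase, on geometries optimised at B3LYP-D3(BJ)/def2-SVP. From B3LYP/def2-SVP to B3LYP-D3(BJ)/def2-SVP this step's barrier goes from 27.8 kcal/mol to 26.4 kcal/mol: by -1.4 kcal/mol. Among the 87 steps of its class computed alike the median move is -1.2 kcal/mol; between -2.3 kcal/mol and -0.2 kcal/mol lie eight of ten: this step lies inside that span. For a next step of this class computed alike: add the class's median to the barrier at B3LYP/def2-SVP and allow for 1.1 kcal/mol: in eight of ten or more of these steps the sum lay that near the barrier at B3LYP-D3(BJ)/def2-SVP. This step's own sum, 26.6 kcal/mol, misses its barrier at B3LYP-D3(BJ)/def2-SVP by 0.2 kcal/mol: within the allowance; with nothing added the two barriers lie 1.4 kcal/mol apart; this step is itself among the 87 steps counted.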